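The hydrogen member: `[CH:7]#[N+:5][O-:3].CC[C:8](C)=[S:9]>>CC[C@@:8]1(C)[O:3][N:5]=[CH:7][S:9]1`. The chloro member: `Cl[C:7]#[N+:5][O-:3].CC[C:8](C)=[S:9]>>CC[C@@:8]1(C)[O:3][N:5]=[C:7](Cl)[S:9]1`.

Taken from left to right as drawn, each of the two reactions is a 1,3-dipolar cycloaddition of a nitrile oxide to a thiocarbonyl group.

Both left-hand sides carry the same thiocarbonyl partner, with its carbon C8 doubly bonded to sulfur S9. Beside it stands a nitrile oxide, the chain C7, N5, O3, with C7 triply bonded to N5, a positive formal charge on N5 and a negative one on O3. Each right-hand side is a single molecule with a ring of five atoms: C8, O3, N5, C7, S9. In both members the right-hand side has two bonds that the left-hand side lacks, the new bonds C7-S9 and O3-C8. C8-S9 drops to a single bond, C7-N5 becomes a double bond, and the formal charges are gone. The one change between the members is the group on C7: the hydrogen member has a hydrogen atom there, the chloro member a chlorine atom. On both sides of each reaction that group sits directly on C7, an atom whose bonds change.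

The structures of reactants and products were optimised once, at B3LYP-D3(BJ)/def2-SVP, and their harmonic frequencies come from that level too; two reaction energies within 1.0 kcal/mol of each other are too close to call; otherwise the more negative one is named as the lower; the four reaction energies are computed at B3LYP-D3(BJ)/def2-SVP for the gas phase; either member's reaction energy is a difference between the separate, relaxed molecules of the two sides: right-hand side less left-hand side; each free energy is that of ideal gases at 1 atm and 298.15 K; two molecules end as one in both reactions: translation and rotation are given up for vibration, a loss of entropy that the free energy counts and the electronic energy does not. In electronic energy, -42.2 kcal/mol is computed as the reaction energy of the hydrogen member, -50.5 kcal/mol as that of the chloro member; the chloro member's reaction energy is the lower of the two, by 8.3 kcal/mol. The hydrogen member has a reaction energy of -25.8 kcal/mol in free energy, the chloro member one of -33.2 kcal/mol: the chloro member is lower in reaction energy by 7.4 kcal/mol. The difference, the chloro member's reaction energy less the hydrogen member's, is what a formal exchange would cost or give: the chloro member's reaction forwards together with the hydrogen member's backwards. As the kind of energy changes, the hydrogen member's reaction energy shifts by +16.4 kcal/mol, the chloro member's by +17.3 kcal/mol; that takes the difference from -8.3 kcal/mol to -7.4 kcal/mol: a change of 0.9 kcal/mol. The count for this class covers 83 pairs built from 59 reactions: 0.8 kcal/mol is the median size of a difference's change, 16.4 kcal/mol that of a reaction energy's shift; in eight pairs out of ten the change is 1.0 kcal/mol or less; a lower member is named in electronic energy in 55 pairs; in free energy that member stays lower in 53, gives way in none, and the call is too close in 2; this pair is one of the pairs counted for the class. For a pair of the class that was not counted, carry the difference in electronic energy over unchanged; eight times out of ten the difference in free energy lies within 1.0 kcal/mol of that; in 53 of the 55 ranked pairs the lower member stays the same; for a single reaction energy the median shift is 16.4 kcal/mol: at least twice a difference's 0.8 kcal/mol; agreement between the two settings is counted; the accuracy of the harmonic treatment is a separate matter. For this pair the rule is off by 0.9 kcal/mol, a miss within the 1.0 kcal/mol that covers eight pairs in ten; the ranking is the same both times: the chloro member lies lower in electronic energy and in free energy.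

How often such an estimate holds was counted on some computed cases of the class; for further cases it may hold less often.

With the geometries unchanged, a better level, ωB97M-V/def2-TZVP, gives electronic reaction energies of -48.3 kcal/mol for the hydrogen member and -58.0 kcal/mol for the chloro member.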